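`C=[CH:6][C:5](=O)[O:9][C:8](N)=O`

The drawing puts a vinyl group on the carbonyl carbon C5 and an amino group on the carbonyl carbon C8, with O9 bridging these two carbonyls: `C=[CH:6][C:5](=O)[O:9][C:8](N)=O>>C=[CH:6][C:8](N)=O.O=[C:5]=[O:9]`. The class of this step gathers steps that start from one molecule, drawn from two public data sets and recomputed alike, in each of which, as here, a carbon-carbon bond forms, a carbon-carbon bond breaks, a carbon-oxygen bond breaks and a carbon-oxygen single bond becomes a double bond. Membership goes by the changing bonds and by which of them share an atom, not by what else the molecule bears; the largest member has 10 non-hydrogen atoms. The starting material `C=[CH:6][C:5](=O)[O:9][C:8](N)=O` is a mixed anhydride of acrylic acid and carbamic acid. C6 is the inner carbon of the vinyl group: it bears one hydrogen, is double-bonded to the methylene end and is singly bonded to C5. Besides O9, C5 carries a doubly bonded oxygen, and C8 carries a doubly bonded oxygen and the amino nitrogen. The vinyl group changes its carbon partner: the C5-C6 bond breaks and a new bond C8-C6 forms. The C8-O9 bond breaks as well, and C5-O9 rises to a double bond. At the saddle point C5, C6, C8 and O9 form a ring of four atoms. The products are two molecules: `C=[CH:6][C:8](N)=O`, acrylamide, where C8 now bears the vinyl group in place of O9, and `O=[C:5]=[O:9]`, carbon dioxide, where C5 bears two double bonds to oxygen. On geometries from B3LYP-D3(BJ)/def2-SVP throughout: electronic energies in the gas phase, with barriers from the minimum at the reactant end of the path. At B3LYP/def2-SVP this step's barrier is 66.5 kcal/mol, at B3LYP-D3(BJ)/def2-SVP 65.3 kcal/mol: a move by -1.2 kcal/mol. That move has a median of -1.2 kcal/mol in its class (107 steps computed alike) and runs from -2.2 kcal/mol to -0.3 kcal/mol in eight of ten: this step lies inside that span. A next step of this class computed alike: its barrier at B3LYP/def2-SVP plus the class's median, give or take 1.0 kcal/mol, is what to expect at B3LYP-D3(BJ)/def2-SVP: it held in eight of ten or more of these steps. This step's own barriers, 66.5 kcal/mol at B3LYP/def2-SVP and 65.3 kcal/mol at B3LYP-D3(BJ)/def2-SVP, differ by 1.2 kcal/mol; adding the median gives 65.3 kcal/mol and leaves 0.0 kcal/mol: within the allowance. This step is one of the 107 steps counted.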